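`CC[CH2:5][C:4](=O)[N:9]=[N+:7]=[N-:8]`

The carbonyl carbon C4 of `CC[CH2:5][C:4](=O)[N:9]=[N+:7]=[N-:8]` bears three groups: a doubly bonded oxygen, the azide group through N9, and a propyl group through its methylene carbon C5. C5 itself carries two hydrogens and an ethyl group, and it has no bond to nitrogen. The azide group is a chain of three nitrogens, N9, N7 and N8, drawn with the double bonds N9-N7 and N7-N8, a formal positive charge on N7 and a formal negative charge on N8. N9 is the one nitrogen bonded to carbon, and C4 is the single atom between it and C5. The reaction as drawn is `CC[CH2:5][C:4](=O)[N:9]=[N+:7]=[N-:8]>>CC[CH2:5][N:9]=[C:4]=O.[N:7]#[N:8]`. On the product side the propyl group stands on N9, and C4 holds its oxygen and a double bond to N9: this is the isocyanate `CC[CH2:5][N:9]=[C:4]=O`. N7 and N8 leave as dinitrogen, `[N:7]#[N:8]`. Two bonds must break, C5-C4 and N9-N7, and one new bond must form, C5-N9. C4-N9 rises to a double bond, so C4 ends with two double bonds. N7-N8 is drawn double in the azide and triple in dinitrogen. Both products are neutral and carry no formal charges. The propyl group therefore passes from carbon to the neighbouring nitrogen, with C5 taking its hydrogens and its ethyl group along. No outside atom takes part, and one molecule gives two. All of this is written as a single reaction step, with one saddle point between the acyl azide and the two products. How high is that saddle point? Each number in a solvent rests on single points at the gas-phase geometries, in electronic energy at B3LYP-D3(BJ)/def2-SVP, and is set against the gas phase; the barrier is counted from the minimum at the reactant end of the path; up to 0.5 kcal/mol counts as about the same. In the calculation the rearrangement has a barrier of 36.1 kcal/mol in the gas phase. For acetonitrile, the conductor-like model lowers the barrier by 1.2 kcal/mol; SMD lowers it by 0.6 kcal/mol. For toluene, the conductor-like model lowers the barrier by 0.7 kcal/mol; SMD lowers it by 0.2 kcal/mol: the second counts as about the same as in the gas phase. Acetonitrile and toluene leave the barrier about where the other does, 0.5 kcal/mol apart, both in the conductor-like model. Charges are IAO charges. The labelled atoms are the methylene carbon C5, the carbonyl carbon C4 and the azide nitrogens N9, N7 and N8; at them C5-N9 forms, C5-C4 and N9-N7 break, C4-N9 rises to a double bond, and N7-N8 is drawn double on the reactant side and triple on the product side. At the transition state the labelled atoms bear 0.42 e less charge, signs aside, than at the reactant end of the path. Of every 100 steps computed alike whose labelled atoms bear over 0.10 e less charge, signs aside, at the transition state, acetonitrile in the conductor-like model lowers the barrier in 31, leaves it about the same in 36 and raises it in 33: this step is one of the 31 with the lower barrier; in SMD acetonitrile lowers this step's barrier. This step's gas-phase barrier is better taken from ωB97M-V/def2-TZVP, which on the same geometries gives 27.6 kcal/mol.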